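Which bonds form and which break in each of two rearrangements that start from a five-membered nitrogen ring? The first reaction is `Nc1c[c:13]([NH2:10])[nH:12]c1>>NC1=C[C:13](=[NH:10])[NH2+:12][CH-]1`. Its reactant, `Nc1c[c:13]([NH2:10])[nH:12]c1`, is a pyrrole ring that bears two amino groups. One of them, with nitrogen N10, stands on C13, the ring carbon next to the ring nitrogen N12. The other stands on a ring carbon that is separated from C13 by one methine carbon, and it takes no part in the changes. One hydrogen, H10, changes its partner: N10-H10 breaks and N12-H10 forms. N10-C13 rises to a double bond, and the amino group on C13 ends as an exocyclic imine group. In the product `NC1=C[C:13](=[NH:10])[NH2+:12][CH-]1` N12 carries two hydrogens and a positive formal charge, and the methine carbon on its other side carries a negative one. The five-membered ring is kept, and the untouched amino group is still in place. At the transition state the reacting atoms H10, N10, C13 and N12 form a ring of four atoms.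

The second reaction is `C=[C:1]1[CH:2]=[N:8][CH:7]=[CH:11]1>>C=[C:1]=[CH:11][CH:7]=[N+:8]=[CH-:2]`. The reactant `C=[C:1]1[CH:2]=[N:8][CH:7]=[CH:11]1` is again a five-membered ring with one nitrogen, N8, but that nitrogen bears no hydrogen and the ring bears no amino group. C1 carries an exocyclic methylene group, and the ring runs C1, C2, N8, C7, C11. One bond is marked as breaking: C1-C2 breaks, and with it the ring opens. Nothing forms in exchange. The other changes that the drawings show are shifts of bond order along the remaining chain: C1-C11 rises to a double bond, C7-C11 drops to a single bond, and C7-N8 rises to a double bond. The product `C=[C:1]=[CH:11][CH:7]=[N+:8]=[CH-:2]` is an open chain. C1 now holds two cumulated double bonds, one to the methylene carbon and one to C11. N8 holds two double bonds as well, and a positive formal charge. C2, at the end of the chain, carries one hydrogen and a negative formal charge. At the transition state the reacting atoms form a ring of five atoms.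

Read side by side, the drawings have several things in common. Each reactant is a neutral five-membered ring with one ring nitrogen. Each product is drawn with a positive charge on nitrogen and a negative charge on a carbon bonded to it. In each case the atoms that go in are the atoms that come out. The drawings also part in several respects. The first reaction keeps its ring and moves a hydrogen from an exocyclic nitrogen to the ring nitrogen; the second reaction moves no atom to a new partner and gives up its ring. The first reaction has one bond that forms and one that breaks; the second has one that breaks and none that forms. The substituents differ, two amino groups against one methylene group, and the size of the ring of reacting atoms at the transition state differs too. What the drawings leave open is how far any of these changes has gone at the saddle point, and nothing is claimed on that point in this discussion. Among the points of contrast, the comparison is set up on this one: in the first reaction a hydrogen is among the atoms whose bonds form or break, in the second reaction none is; both start from one molecule and end as one.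

How high is each barrier, and what happens to it on the way from electronic energy to free energy? All barriers here stand at ωB97M-V/def2-TZVP on geometries from B3LYP-D3(BJ)/def2-SVP in the gas phase; each barrier is counted from the minimum at the reactant end of the path. Zero-point and thermal terms come from the frequencies at B3LYP-D3(BJ)/def2-SVP, at 298.15 K. For the first reaction, in kcal/mol: 70.0 in electronic energy, 66.4 with zero-point energy, 66.0 as an enthalpy, 66.9 as a free energy (harmonic, 1 atm), 66.9 as a free energy (low modes after Grimme, 1 M). The second reaction's barrier in kcal/mol: electronic energy 70.1; with zero-point energy 66.6; enthalpy 67.0; free energy (harmonic, 1 atm) 66.2; free energy (low modes after Grimme, 1 M) 66.2.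

The step to ask about at the outset is the one from electronic energy to zero-point energy. In the calculation, zero-point energy shifts the first reaction's barrier by -3.6 kcal/mol and the second's by -3.5 kcal/mol: the two steps are about the same. Across the whole sequence of energies, in both reactions the step that moves the barrier most is zero-point energy: -3.6 kcal/mol in the first, -3.5 kcal/mol in the second. How does each of these steps stand among other computed reactions of its own kind? -3.6 kcal/mol is the first reaction's zero-point step; the 2,905 computed reactions from one molecule with a hydrogen among the atoms whose bonds form or break have a median of -3.7 kcal/mol, with the first tenth at -5.5 kcal/mol and the last at -2.6 kcal/mol: it lies between the two tenths. For the ring opening the reference set is a different one: among the 4,114 computed reactions from one molecule with no hydrogen among the atoms whose bonds form or break the zero-point step has a median of -1.8 kcal/mol and its first and last tenth at -3.3 kcal/mol and -0.8 kcal/mol: the second reaction's, -3.5 kcal/mol, lies below the first. The final kind of energy also brings a new standard state. A move of the standard state from 1 atm to 1 M changes neither free-energy barrier: one species goes in and one saddle point comes out in each reaction. What, then, becomes of the distance between the two barriers along the sequence? Counted as the first reaction's barrier less the second's, the gap is -0.1 kcal/mol in electronic energy and +0.7 kcal/mol in free energy (low modes after Grimme, 1 M): it has moved by less than 1.0 kcal/mol. And how does this pair stand against other pairs of the same kind? In 82 of 100 pairs of this kind the zero-point step is the lower where a hydrogen is among the atoms whose bonds form or break; in this pair the two steps are about the same.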